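`CO[C@:8]1(C2OCCO2)[CH:2]=[CH:7][C:9]1=O`

Bonds to track, by label: C9-C8, C9-C7, C2-C8 and C7-C2, in `CO[C@:8]1(C2OCCO2)[CH:2]=[CH:7][C:9]1=O>>CO/[C:8](C1OCCO1)=[CH:2]\[CH:7]=[C:9]=O`. C9-C8 breaks, and the four-membered ring of C8, C2, C7 and C9 opens. C9-C7 rises to a double bond, and with the carbonyl oxygen still on C9, that carbon ends up with two double bonds in a row. C2-C8 rises to a double bond and C7-C2 drops to a single bond, which shifts the ring's one alkene along the chain. Nothing forms as drawn. The spectators stay on C8: the methoxy group and the five-membered ring with its two oxygens. C8 itself goes from a ring carbon with four single bonds to a carbon of an open chain.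

As drawn, from left to right, this step is an electrocyclic ring opening of a cyclobutenone to a vinylketene.

The saddle point and the minima on both sides were optimised at B3LYP-D3(BJ)/def2-SVP; each further level here is a single point on those geometries. How high does the saddle point stand above the reactant? How far does that number differ from level to level, and what does the reaction energy do on the same geometries?

What follows is electronic energy at B3LYP-D3(BJ)/def2-SVP in the gas phase wherever nothing else is named, with each barrier counted from the reactant at its lowest located minimum. The calculation gives a barrier in electronic energy above the reactant at its lowest located minimum at B3LYP-D3(BJ)/def2-SVP in the gas phase that comes to 34.2 kcal/mol. Beside it stands a -9.7 kcal/mol reaction energy in electronic energy between the separate, relaxed molecules of the two sides at B3LYP-D3(BJ)/def2-SVP in the gas phase.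

Now the single points, one name after another, starting from the one that shares its functional stem with the geometry's level. This single point yields a barrier in electronic energy above the reactant at its lowest located minimum at B3LYP/6-31G(d)//B3LYP-D3(BJ)/def2-SVP in the gas phase that comes to 34.2 kcal/mol. For the two sides it has a -9.1 kcal/mol reaction energy in electronic energy between the separate, relaxed molecules of the two sides at B3LYP/6-31G(d)//B3LYP-D3(BJ)/def2-SVP in the gas phase. Set against B3LYP-D3(BJ)/def2-SVP, B3LYP/6-31G(d)//B3LYP-D3(BJ)/def2-SVP moves the barrier, counted from the reactant at its lowest located minimum, by 0.0 kcal/mol, which counts as about the same, both in electronic energy in the gas phase.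

Next in line, another functional supplies a barrier in electronic energy above the reactant at its lowest located minimum at PBE0-D3(BJ)/def2-TZVP//B3LYP-D3(BJ)/def2-SVP in the gas phase that comes to 34.3 kcal/mol. The same single point carries a -7.0 kcal/mol reaction energy in electronic energy between the separate, relaxed molecules of the two sides at PBE0-D3(BJ)/def2-TZVP//B3LYP-D3(BJ)/def2-SVP in the gas phase. Set against B3LYP-D3(BJ)/def2-SVP, PBE0-D3(BJ)/def2-TZVP//B3LYP-D3(BJ)/def2-SVP moves the barrier, counted from the reactant at its lowest located minimum, by 0.1 kcal/mol, which counts as about the same, both in electronic energy in the gas phase.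

A third functional brings a barrier in electronic energy above the reactant at its lowest located minimum at M06-2X/def2-TZVP//B3LYP-D3(BJ)/def2-SVP in the gas phase that comes to 34.8 kcal/mol. Beside that stands a -9.0 kcal/mol reaction energy in electronic energy between the separate, relaxed molecules of the two sides at M06-2X/def2-TZVP//B3LYP-D3(BJ)/def2-SVP in the gas phase. Set against B3LYP-D3(BJ)/def2-SVP, M06-2X/def2-TZVP//B3LYP-D3(BJ)/def2-SVP moves the barrier, counted from the reactant at its lowest located minimum, by 0.6 kcal/mol, which counts as about the same, both in electronic energy in the gas phase.

The final single point delivers a barrier in electronic energy above the reactant at its lowest located minimum at ωB97X-D/6-311+G(d,p)//B3LYP-D3(BJ)/def2-SVP in the gas phase that comes to 37.2 kcal/mol. For the two sides it has a -5.4 kcal/mol reaction energy in electronic energy between the separate, relaxed molecules of the two sides at ωB97X-D/6-311+G(d,p)//B3LYP-D3(BJ)/def2-SVP in the gas phase. Set against B3LYP-D3(BJ)/def2-SVP, ωB97X-D/6-311+G(d,p)//B3LYP-D3(BJ)/def2-SVP raises the barrier, counted from the reactant at its lowest located minimum, by 3.0 kcal/mol, both in electronic energy in the gas phase.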